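How high is the barrier of this step, `c1ccc(C/[CH:5]=[CH:1]\[CH2:6][O:8][CH:9]=[CH2:7])cc1>>c1ccc(C[C@H:5]([CH2:7][CH:9]=[O:8])[CH:1]=[CH2:6])cc1`, and how far does that figure depend on what surrounds the molecule?

The ring of atoms in which the bonds change is the place to begin: at the saddle point the six reacting atoms C5, C1, C6, O8, C9 and C7 form a ring, and its shape is a boat. Now read the reactant as drawn, along the open chain of those same atoms. C7 is a terminal methylene carbon, joined by a double bond to C9. C9 carries the oxygen O8, so this end of the chain is a vinyl ether. O8 is also bonded to C6, a methylene carbon, and C6 is bonded to C1. C1 and C5 share the second double bond of the chain, and C5 bears a benzyl group whose phenyl ring lies outside the six atoms.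

The two ends of the chain are C7 and C5, each a carbon of a double bond. Now follow the bonds round. C7-C5 forms, the one new bond of the step. O8-C6 breaks, the one bond lost, so the oxygen keeps C9 alone. C9-O8 rises to a double bond, and C7-C9 drops to a single bond. At the other end, C6-C1 rises to a double bond, and C1-C5 drops to a single bond.

What comes out is an open-chain aldehyde, with the six atoms now running O8, C9, C7, C5, C1, C6. C9 is the aldehyde carbon, C7 is a methylene carbon between that group and C5, and C1 and C6 make up a terminal vinyl group. C5 has become a stereocentre: it carries a hydrogen, the benzyl group, the vinyl group and the arm that ends in the aldehyde.

No structure was relaxed in a solvent: each number there rests on single points at the gas-phase geometries and is set against the gas phase; energies are electronic, at B3LYP-D3(BJ)/def2-SVP, the barrier counted from the minimum at the reactant end of the path; 0.5 kcal/mol or less counts as about the same. The calculation gives this step a barrier of 32.1 kcal/mol in the gas phase. In the conductor-like model acetonitrile lowers the barrier by 1.3 kcal/mol and toluene lowers it by 0.6 kcal/mol. In SMD acetonitrile lowers the barrier by 0.8 kcal/mol and toluene lowers it by 0.5 kcal/mol: the second counts as about the same as in the gas phase. Which of the two continuum models is used, the conductor-like one or SMD, moves the barrier by no more than 0.5 kcal/mol for either solvent. Charges are IAO charges. The labelled atoms are C5, C1, C6, O8, C9 and C7, the six atoms of the chain as drawn, and at them C7-C5 forms, O8-C6 breaks, C9-O8 rises to a double bond, C6-C1 rises to a double bond, C7-C9 drops to a single bond and C1-C5 drops to a single bond. The labelled atoms bear 0.17 e more charge, whatever its sign, at the transition state than at the reactant end of the path. Of every 100 steps computed alike whose labelled atoms bear over 0.10 e more charge, signs aside, at the transition state, acetonitrile in the conductor-like model lowers the barrier in 64, leaves it about the same in 20 and raises it in 16: this step is one of the 64 with the lower barrier; in SMD acetonitrile lowers this step's barrier.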